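`[H]/N=[CH:4]/[NH:3]C(C)=O`

For the step drawn next, how far apart do its barriers lie between two kinds of calculation and in which direction, does the step go with its class, and what is to be allowed for on a next step of that class?

The reacting carbon C4 carries H4 and a doubly bonded nitrogen with a hydrogen of its own, and the neighbouring nitrogen N3 carries H3 and an acetyl group: `[H]/N=[CH:4]/[NH:3]C(C)=O>>CC(=O)[N:3]=[C:4]=N.[H][H]`. By its class are meant the steps of two public data sets, computed anew, that share its pattern of bonds formed, broken and changed in order between the same elements.

The reactant is formamidine with an acetyl group on one of its two nitrogens. C4 has three neighbours: H4, N3 through a single bond, and the second nitrogen through a double bond. That second nitrogen keeps its hydrogen through the step. N3 also has three neighbours: H3, C4 and the carbonyl carbon of the acetyl group. The carbonyl oxygen and the methyl group of that acetyl group carry no bond that changes. The two hydrogens that react stand on neighbouring atoms, H4 on carbon and H3 on nitrogen, with the N3-C4 bond between them.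

Two bonds break in this step: C4-H4 and N3-H3. One bond forms: H3-H4, which joins the two hydrogens into dihydrogen, a molecule of its own. At the saddle point the reacting atoms N3, C4, H4 and H3 form a ring of four atoms. The N3-C4 bond rises to a double bond, and the product is an acetyl carbodiimide, in which C4 bears no hydrogen and has a double bond to each nitrogen, and N3 bears only C4 and the acetyl group.

Both barriers are electronic energies in the gas phase, counted from the minimum at the reactant end of the path, on geometries from B3LYP-D3(BJ)/def2-SVP. This step's barrier is 88.8 kcal/mol at B3LYP/def2-SVP and 88.5 kcal/mol at B3LYP-D3(BJ)/def2-SVP: it moves by -0.3 kcal/mol. Over 52 steps of the class, computed alike, that change has a median of -0.4 kcal/mol; its middle eight tenths run from -0.8 kcal/mol to -0.1 kcal/mol: this step lies inside that span. The class's median move, -0.4 kcal/mol, is small: what counts on a next step of this class computed alike is the allowance: the barrier at B3LYP/def2-SVP with the median added came within 0.4 kcal/mol of the barrier at B3LYP-D3(BJ)/def2-SVP in eight of ten or more of these steps. For this step too the sum came within the allowance: 88.4 kcal/mol, 0.1 kcal/mol from its barrier at B3LYP-D3(BJ)/def2-SVP; with nothing added the two barriers lie 0.3 kcal/mol apart; this step is one of the 52 steps counted.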